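Let us start with what stands on the board. The reactant is `[H]/N=C(NC)\C(O)=C/C`, and with labels it is `[H]/N=[C:4](\[C:2](O)=[CH:8]/C)[NH:7]C`. C4 is the carbon in the middle: it carries a double bond out to an imine nitrogen, a single bond to N7, and a single bond to C2. N7 is a secondary amine nitrogen with one methyl group and one hydrogen. C2 bears the hydroxyl group and is drawn with a double bond to C8, and C8 carries a hydrogen and a methyl group.

The product is `[H]/N=[C:4]1\[C-:2](O)[C@H:8](C)[N@H+:7]1C`. The new bond N7-C8 forms, and with it a ring of four atoms closes: N7, C4, C2 and C8. In the drawing C2-C8 drops to a single bond, C2 takes a formal negative charge next to its hydroxyl group, and N7 takes a formal positive charge with four substituents. The reacting atoms at the transition state make up that same ring of four.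

What would one expect from the structures alone? The forecaster reasoned that the lone pair on N7 should already be shared with the amidine unit, so that N7 would be a weak nucleophile. It reasoned that C8 would be a poor place to attack, since the alkene carries a hydroxyl group. The forecaster argued that a four-membered closure would force an awkward angle of attack and that the gas phase would do nothing for the separated charges. The forecaster concluded that the product should lie high above the reactant, so that the transition state would be late and the barrier would be large. It thought that the path would run in one stage, since only one bond forms and the charge shift should go along with it.

Now we walk the path. Two conventions before any number: energies are given in electronic energy at B3LYP-D3(BJ)/def2-SVP in the gas phase, unless something else is named, and a barrier is counted from the minimum at the reactant end of the path; and the charges are IAO charges and the bond orders are of Wiberg's kind, in the IAO basis.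

We keep our eyes on the nitrogen and the methyl-bearing carbon across the ring. On the way up, at 27% of the stretch of the path in which the bonds change the electronic energy at B3LYP-D3(BJ)/def2-SVP in the gas phase is 52.4 kcal/mol above the minimum at the reactant end of the path, with N7-C8 at 2.19 Å (bond order 0.15).

Where is the top? In the calculation, the transition state lies at 65% of the stretch of the path in which the bonds change. There the calculation gives a 66.5 kcal/mol barrier in electronic energy above the minimum at the reactant end of the path at B3LYP-D3(BJ)/def2-SVP in the gas phase. On the same geometries it gives a 66.3 kcal/mol barrier in electronic energy above the minimum at the reactant end of the path at ωB97M-V/def2-TZVP//B3LYP-D3(BJ)/def2-SVP in the gas phase.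

On the height, the blind forecast of 46.0 kcal/mol for the barrier in electronic energy above the minimum at the reactant end of the path at B3LYP-D3(BJ)/def2-SVP in the gas phase came out 20.5 kcal/mol too low.

How far has the ring closure come at that top? For the new bond, N7-C8 reaches half of its change at 58% of the stretch of the path in which the bonds change. On the position, the blind forecast that the transition state would be late does not hold: judged by how far the bond changes have come, the transition state is central.

Next we look at the same two atoms on the product side of the top, where at 76% of the stretch of the path in which the bonds change the electronic energy at B3LYP-D3(BJ)/def2-SVP in the gas phase is 64.9 kcal/mol above the minimum at the reactant end of the path, with N7-C8 at 1.82 Å (bond order 0.68).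

What remains is the shape of the whole path: the blind forecast that the path would run in one stage holds: the path runs in one stage.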